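`CS/[CH:2]=[CH:3]/[CH:5]=[CH2:7].c1coc([CH:1]=[O:4])n1`

The single change between the two reactions is the group on C2 of the diene: a methylthio group in one member, a 2-furyl group in the other. The methylthio member is drawn as `CS/[CH:2]=[CH:3]/[CH:5]=[CH2:7].c1coc([CH:1]=[O:4])n1>>CS[C@@H:2]1[CH:3]=[CH:5][CH2:7][C@@H:1](c2ncco2)[O:4]1`, and the 2-furyl member as `c1coc(/[CH:2]=[CH:3]/[CH:5]=[CH2:7])c1.c1coc([CH:1]=[O:4])n1>>c1coc([C@@H:2]2[CH:3]=[CH:5][CH2:7][C@@H:1](c3ncco3)[O:4]2)c1`. The partner is the same in both, the aldehyde `[O:4]=[CH:1]c1ncco1`, whose carbonyl carbon C1 sits on an oxazole ring. The diene chain runs C2, C3, C5, C7, and C7 is its methylene end. Two bonds form: C7-C1 joins the methylene end to the carbonyl carbon, and C2-O4 joins the opposite end of the diene to the carbonyl oxygen. A six-membered ring closes through C1, O4, C2, C3, C5 and C7. In that ring C5-C3 rises to a double bond, while C3-C2, C7-C5 and C1-O4 each drop to a single bond. The varied group therefore stands directly on an atom that gains a bond, and C7, the other diene atom that gains one, lies at the opposite end of the chain.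

How high is the barrier with each group? Does the change reach the new bond at C2, the new bond at C7, or both? What charge does C2 carry at the saddle point, and where does the step end?

For the energies, unless something else is named, barriers are counted from the separated molecules and given in electronic energy, in the gas phase, at ωB97M-V/def2-TZVP//B3LYP-D3(BJ)/def2-SVP. In the calculation, from the 2-furyl member to the methylthio member the barrier in electronic energy above the separated molecules at ωB97M-V/def2-TZVP//B3LYP-D3(BJ)/def2-SVP in the gas phase goes down by 4.2 kcal/mol, from 22.2 kcal/mol to 18.0 kcal/mol.

At the transition state of the methylthio member the reacting atoms form a ring of six atoms, exo; at that of the 2-furyl member they form a ring of six atoms, exo. Bond orders are Wiberg bond orders in the IAO basis and charges are IAO charges, at B3LYP-D3(BJ)/def2-SVP. The varied group stands on C2, and the inquiry opens at C2-O4, then moves to C7-C1 at the opposite end of the diene. The two members are about the same in the C7-C1 distance, the C2-O4 distance, the charge on C7, the charge on C1 and the charge on O4, all at the transition state.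

That leaves the atom that carries the group. At C2 itself, the charge on C2 at the transition state of the methylthio member, -0.11 e, is more negative than that at the transition state of the 2-furyl member, 0.00 e.

How far along the path does each saddle point stand? The transition state is central in both members.

The next question is where the step ends, with the ring closed. For the two products, the reaction energy in electronic energy between the separate, relaxed molecules of the two sides at ωB97M-V/def2-TZVP//B3LYP-D3(BJ)/def2-SVP in the gas phase for the 2-furyl member, -24.8 kcal/mol, is higher than that for the methylthio member, -31.1 kcal/mol.

A second pair of barriers comes from the method used for the geometries: the barrier in electronic energy above the separated molecules at B3LYP-D3(BJ)/def2-SVP in the gas phase for the 2-furyl member, 18.4 kcal/mol, is higher than that for the methylthio member, 13.3 kcal/mol.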